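In `C1CC1[N+:9](=[CH2:1])[O-:6].CO/[CH:5]=[CH:8]/C>>CO[C@H:5]1[CH2:1][N:9](C2CC2)[O:6][C@@H:8]1C` two new bonds have to be made, C1-C5 and O6-C8. C1-N9 drops to a single bond, and C5-C8 drops to a single bond. The step drawn here, read from left to right, is a 1,3-dipolar cycloaddition of a nitrone to an alkene.

Look at what each partner brings. C1 is the methylene end of the starting molecule, bonded to N9, and N9 also carries O6 and the cyclopropyl group. On the alkene, C5 carries the methoxy group and C8 carries the methyl group. The new five-membered ring in `CO[C@H:5]1[CH2:1][N:9](C2CC2)[O:6][C@@H:8]1C` runs C5, C1, N9, O6, C8 and back to C5.

At the saddle point the reacting atoms form a ring of five atoms, and the structure is the endo one, with methyl as the reference group. That saddle point and the minima on both sides were optimised at B3LYP-D3(BJ)/def2-SVP in the gas phase, and every other level here is a single point on those geometries. How high is the barrier at the geometry's own level? What does each other level do to that number?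

Unless something else is named, barriers are counted from the separated molecules and given in electronic energy, in the gas phase, at B3LYP-D3(BJ)/def2-SVP.

Take a change of basis set alone: set against B3LYP-D3(BJ)/def2-SVP, B3LYP-D3(BJ)/6-31G(d)//B3LYP-D3(BJ)/def2-SVP moves the barrier, counted from the separated molecules, by 0.8 kcal/mol: the two values count as about the same; both barriers are in electronic energy in the gas phase. A second functional comes in on that same basis set: set against B3LYP-D3(BJ)/def2-SVP, M06-2X/6-31G(d)//B3LYP-D3(BJ)/def2-SVP raises the barrier, counted from the separated molecules, by 1.3 kcal/mol; both barriers are in electronic energy in the gas phase. That functional also has a second basis set to its name: set against B3LYP-D3(BJ)/def2-SVP, M06-2X/def2-TZVP//B3LYP-D3(BJ)/def2-SVP raises the barrier, counted from the separated molecules, by 5.7 kcal/mol; both barriers are in electronic energy in the gas phase. Two further functionals remain, each on the basis set of the geometry's own level. Here is the first of them: set against B3LYP-D3(BJ)/def2-SVP, PBE0-D3(BJ)/def2-SVP//B3LYP-D3(BJ)/def2-SVP moves the barrier, counted from the separated molecules, by 0.9 kcal/mol: the two values count as about the same; both barriers are in electronic energy in the gas phase. And the last: set against B3LYP-D3(BJ)/def2-SVP, ωB97X-D/def2-SVP//B3LYP-D3(BJ)/def2-SVP raises the barrier, counted from the separated molecules, by 2.1 kcal/mol; both barriers are in electronic energy in the gas phase.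

Now the barriers themselves, level by level: with the saddle point and the minima on both sides kept as optimised at B3LYP-D3(BJ)/def2-SVP, the barrier in electronic energy above the separated molecules in the gas phase comes to 17.7 kcal/mol at B3LYP-D3(BJ)/def2-SVP, 16.9 kcal/mol at B3LYP-D3(BJ)/6-31G(d), 19.0 kcal/mol at M06-2X/6-31G(d), 23.4 kcal/mol at M06-2X/def2-TZVP, 16.8 kcal/mol at PBE0-D3(BJ)/def2-SVP and 19.8 kcal/mol at ωB97X-D/def2-SVP.

What lies between the two sides of the arrow, once the ring is closed and the product relaxed? The calculation starts with a reaction energy that comes to -29.0 kcal/mol between the separate, relaxed molecules of the two sides, in electronic energy at B3LYP-D3(BJ)/def2-SVP in the gas phase. Next comes a reaction energy that comes to -31.2 kcal/mol between the separate, relaxed molecules of the two sides, in electronic energy at B3LYP-D3(BJ)/6-31G(d)//B3LYP-D3(BJ)/def2-SVP in the gas phase. The second functional gives a reaction energy that comes to -38.7 kcal/mol between the separate, relaxed molecules of the two sides, in electronic energy at M06-2X/6-31G(d)//B3LYP-D3(BJ)/def2-SVP in the gas phase, and on its other basis set there stands a reaction energy that comes to -31.4 kcal/mol between the separate, relaxed molecules of the two sides, in electronic energy at M06-2X/def2-TZVP//B3LYP-D3(BJ)/def2-SVP in the gas phase. The remaining two functionals give a reaction energy that comes to -35.7 kcal/mol between the separate, relaxed molecules of the two sides, in electronic energy at PBE0-D3(BJ)/def2-SVP//B3LYP-D3(BJ)/def2-SVP in the gas phase and a reaction energy that comes to -35.7 kcal/mol between the separate, relaxed molecules of the two sides, in electronic energy at ωB97X-D/def2-SVP//B3LYP-D3(BJ)/def2-SVP in the gas phase.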